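The ring in which the bonds change at the saddle point has five atoms, and all five carry labels in the reaction as drawn: `CC(=O)[N-:6]/[N+:9](C)=[N:3]/C.c1coc([C:4]#[CH:5])c1>>CC(=O)[N:6]1[N:9](C)[N:3](C)[CH:5]=[C:4]1c1ccco1`. As drawn, from left to right, this step is a 1,3-dipolar cycloaddition of an azimine to an alkyne.

One reactant, `CC(=O)[N-:6]/[N+:9](C)=[N:3]/C`, is an open chain of three nitrogen atoms. N6 stands at one end of the chain and bears an acetyl group and the formal negative charge. N9 is the middle atom, with a methyl group and the formal positive charge. N3 stands at the other end, with a methyl group of its own. As drawn, N3 and N9 are joined by a double bond, whereas N9 and N6 are joined by a single bond. The other reactant, `c1coc([C:4]#[CH:5])c1`, is a terminal alkyne on a furan ring. C4 is the inner alkyne carbon, attached to the ring carbon next to the furan oxygen. C5 is the outer alkyne carbon and bears a hydrogen.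

The two ends of the nitrogen chain meet the two alkyne carbons. N3-C5 forms, joining the methyl-bearing end of the chain to the hydrogen-bearing carbon. N6-C4 forms, joining the acetyl-bearing end to the furan-bearing carbon. Two bonds form in this step, and none breaks. N3-N9 drops to a single bond. C5-C4 drops to a double bond. The product, `CC(=O)N1C(c2ccco2)=CN(C)N1C`, holds a new five-membered ring of three nitrogen atoms and two carbon atoms, in which no atom carries a formal charge.

B3LYP-D3(BJ)/def2-SVP, gas phase, for energies, geometries and harmonic frequencies alike; in this class two molecules meet at the saddle point, and both barriers count from the separated molecules. Added here is the change in zero-point energy, the energy that a molecule's vibrations keep even at absolute zero. 4.9 kcal/mol in electronic energy, 5.9 kcal/mol with zero-point energy: a correction of +1.0 kcal/mol. 338 reactions counted for the class: a median correction of +1.0 kcal/mol, four in five between +0.7 kcal/mol and +1.3 kcal/mol. A margin of 0.3 kcal/mol around the electronic barrier plus 1.0 kcal/mol took in at least four in five of these reactions: keep it for a further reaction. Here: 4.9 kcal/mol plus 1.0 kcal/mol makes 5.9 kcal/mol, against 5.9 kcal/mol computed: 0.0 kcal/mol apart, inside the margin.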